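`O[O:6][CH2:2][C@@H:5](O)[CH3:8]`

A: Four atoms make the ring in which the bonds change: C2, C5, C8 and O6. The reaction as drawn is `O[O:6][CH2:2][C@@H:5](O)[CH3:8]>>O[O:6][C@@H:5](O)[CH2:2][CH3:8]`.

B: Read the two sides for me. What is joined to what in the reactant?

A: In `[CH3:8][C@H:5](O)[CH2:2][O:6]O`, C2 is a methylene carbon bonded to C5 and to O6, and O6 carries the second oxygen of the peroxide group with its hydrogen. C5 bears the hydroxyl group, one hydrogen and the methyl carbon C8.

B: And in `CC[C@H](O)OO`?

A: O6 is now on C5 and C8 is on C2. C2 and C8 make an ethyl group, and C5 bears the hydroxyl group and the peroxide group. Neither structure carries a formal charge, and the two sides hold the same atoms.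

B: Then the list of bonds is short.

A: C2-C8 forms and C5-O6 forms. C5-C8 breaks and C2-O6 breaks. C8 and O6 trade places between C2 and C5.

B: Fix the terms for the numbers.

A: Energies are given in electronic energy at B3LYP-D3(BJ)/def2-SVP in the gas phase, unless something else is named, and a barrier is counted from the minimum at the reactant end of the path. Also, the bond orders are of Wiberg's kind, in the IAO basis.

B: Take C5-C8 and C2-O6, the two bonds that break.

A: At 4% of the stretch of the path in which the bonds change the electronic energy at B3LYP-D3(BJ)/def2-SVP in the gas phase is 34.7 kcal/mol above the minimum at the reactant end of the path, with C2-C8 at 2.39 Å (bond order 0.03), C5-O6 at 2.46 Å (0.02), C5-C8 at 1.84 Å (0.88), C2-O6 at 1.55 Å (0.88).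

B: Where does the transition state lie?

A: The transition state lies at 42% of the stretch of the path in which the bonds change.

B: How high does it stand?

A: The saddle point carries a barrier in electronic energy above the minimum at the reactant end of the path at B3LYP-D3(BJ)/def2-SVP in the gas phase that comes to 95.9 kcal/mol. Beside it the calculation places a barrier in electronic energy above the minimum at the reactant end of the path at ωB97M-V/def2-TZVP//B3LYP-D3(BJ)/def2-SVP in the gas phase that comes to 98.3 kcal/mol.

B: How far have the bond changes come there?

A: Judged by how far the bond changes have come at the transition state, 50% on average (under 40% early, over 60% late), the transition state is central; the per cent of the stretch says where it lies on the way, which is another measure.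

B: Of C5-C8 and C2-O6, which has come further at the transition state?

A: At the transition state, C5-C8 and C2-O6 are about equally far along.

B: Do the bonds change together or one after the other?

A: Along the path C2-O6 changes before C5-O6, and along the path C5-O6 lags behind C5-C8. The path runs in one stage.

B: And where does each of the two new bonds reach its midpoint?

A: C2-C8 is half changed at 45% of the stretch of the path in which the bonds change, and C5-O6 is half changed at 62% of that stretch.

B: Now look at C2-C8 and C5-O6 once more, with C5-C8 and C2-O6 beside them.

A: At 76% of the stretch of the path in which the bonds change the electronic energy at B3LYP-D3(BJ)/def2-SVP in the gas phase is 45.5 kcal/mol above the minimum at the reactant end of the path, with C2-C8 at 1.61 Å (bond order 0.97), C5-O6 at 2.09 Å (0.58), C5-C8 at 2.37 Å (0.02), C2-O6 at 2.36 Å (0.02). The point at 76% of that stretch is not the path's end: its energy stands 49.4 kcal/mol above the minimum at the product end of the path. The calculation gives a -3.9 kcal/mol reaction energy in electronic energy between the minima at the two ends of the path at B3LYP-D3(BJ)/def2-SVP in the gas phase.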